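`C[C@H:3]1[CH:1]=[C:9](c2ccc(Br)cc2)[CH2:6][S:8]1(=O)=O`

A methyl group and one hydrogen sit on C3, a bromophenyl ring sits on C9, two oxygen atoms sit on S8, and C6 is a plain methylene carrying two hydrogens, as the labelled reaction shows: `C[C@H:3]1[CH:1]=[C:9](c2ccc(Br)cc2)[CH2:6][S:8]1(=O)=O>>C/[CH:3]=[CH:1]\[C:9](c1ccc(Br)cc1)=[CH2:6].O=[S:8]=O`. The ring of the reactant has five members. S8 is bonded to both C3 and C6, C1 stands between C3 and C9, and the only double bond of the ring joins C1 to C9. The drawing also fixes the configuration at C3. Read from left to right, C3-S8 and C6-S8 break in the same step, and S8 leaves with its two oxygen atoms. C3-C1 rises to a double bond, C9-C6 rises to a double bond, and C1-C9 drops to a single bond. The chain of the drawn diene runs C3, C1, C9, C6, with the methyl group still on C3 and the bromophenyl ring still on C9. The step drawn here, read from left to right, is a cheletropic loss of sulfur dioxide from a 3-sulfolene to a diene.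

From the structures one would expect the two carbon-sulfur bonds to differ. The forecaster reasoned that C3-S8 should be the weaker bond since C3 carried the methyl group. It reasoned that the alkyl group should also stabilise the radical-like character developing at C3. The forecaster argued that the double bond forming between C9 and C6 would gain conjugation with the aryl ring. It judged that these effects would roughly balance. The forecaster concluded that C3-S8 would change before C6-S8. The forecaster reasoned that both carbon-sulfur bonds would have to be largely broken at the transition state. It thought that this cost would set the height of the barrier, and it expected the aryl and methyl groups to lower that height somewhat. The forecaster reasoned that bond breaking would dominate, so the transition state should lie near the middle of the path. The forecaster pictured one concerted stage through one transition state.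

With the structures read, the path comes next, taken from the reactant end onward. What follows is electronic energy at B3LYP-D3(BJ)/def2-SVP in the gas phase wherever nothing else is named, with each barrier counted from the minimum at the reactant end of the path. The bond orders are of Wiberg's kind, in the IAO basis. The atoms to watch are S8 and its ring neighbours C3 and C6, and the two distances that join them are the quantities to read at each point. What do the two bonds to S8 look like at the opening point of the stretch? At 1% of the stretch of the path in which the bonds change the electronic energy at B3LYP-D3(BJ)/def2-SVP in the gas phase is 7.9 kcal/mol above the minimum at the reactant end of the path, with C3-S8 at 1.91 Å (bond order 0.68), C6-S8 at 1.86 Å (0.72).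

The saddle point is the next place to look at, with the same two bonds in view. Where on the stretch does it lie? The transition state lies at 51% of the stretch of the path in which the bonds change. The blind forecast that the transition state would be central holds: judged by how far the bond changes have come, the transition state is central. How high does the saddle point stand? At the top of the climb the calculation finds a barrier of 23.9 kcal/mol in electronic energy above the minimum at the reactant end of the path at B3LYP-D3(BJ)/def2-SVP in the gas phase. Beside it stands a barrier of 37.8 kcal/mol in electronic energy above the minimum at the reactant end of the path at ωB97M-V/def2-TZVP//B3LYP-D3(BJ)/def2-SVP in the gas phase. As for the height of the saddle point, the blind forecast of 34.0 kcal/mol for the barrier in electronic energy above the minimum at the reactant end of the path at B3LYP-D3(BJ)/def2-SVP in the gas phase lies 10.1 kcal/mol over the calculated value.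

Do the two bonds to S8 change together or one after the other? C3-S8 is half changed at 42% of the stretch of the path in which the bonds change, and C6-S8 is half changed at 51% of that stretch. The blind forecast that C3-S8 would change before C6-S8 along the path has the numbers leaning in its favour: they put C3-S8 ahead, though not by enough on every measure for a firm call. For the shape of the path, the forecast that the path would run in one stage holds: along the path the bonds change in one stage.

Past the saddle point, the two bonds to S8 are again the thing to read, now on the far side of the climb. At 76% of the stretch of the path in which the bonds change the electronic energy at B3LYP-D3(BJ)/def2-SVP in the gas phase is 18.6 kcal/mol above the minimum at the reactant end of the path, with C3-S8 at 2.70 Å (bond order 0.09), C6-S8 at 2.52 Å (0.16). The point at 76% of that stretch is not the path's end: its energy stands 15.2 kcal/mol above the minimum at the product end of the path. The step has a reaction energy of 3.4 kcal/mol in electronic energy between the minima at the two ends of the path at B3LYP-D3(BJ)/def2-SVP in the gas phase. On the same geometries the more reliable ωB97M-V/def2-TZVP gives this step a reaction energy of +15.1 kcal/mol.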